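`COC[C@@H:3]1[C:4](=O)[CH:7]=[C:9]1OC>>COC/[CH:3]=[C:9](/OC)[CH:7]=[C:4]=O`

`CO[C:9]1=[CH:7][C:4](=O)[C@@H:3]1CC#N>>CO/[C:9]([CH:7]=[C:4]=O)=[CH:3]/CC#N`

Taken from left to right as drawn, the one reaction is an electrocyclic ring opening of a cyclobutenone to a vinylketene and so is the other.

The single change between the two structures is the group on C3: the methoxymethyl member carries a methoxymethyl group there, the cyanomethyl member a cyanomethyl group. On the left-hand side of each reaction stands a four-membered ring with a ketone carbonyl and one carbon-carbon double bond in it. In that ring, C4 is the carbonyl carbon, C7 and C9 are the two ends of the double bond, and C3 stands between C9 and C4. On the right-hand side of each stands an open chain that ends in a ketene. For both members, C4-C3 breaks, so the ring is gone. C4-C7 rises to a double bond, which gives the ketene unit at C4. C9-C3 rises to a double bond. C7-C9 drops to a single bond. The group sits directly on an atom whose bonds change, on both sides: on the left C3 is a ring carbon at one end of the broken bond, on the right a doubly bonded carbon. The methylene carbon of the group is the atom bonded to C3, and the methoxy or cyano end stands on that methylene.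

Both reaction energies are defined alike: the difference between the reactant and the product, each at its lowest located minimum, with the left-hand side subtracted; lower means further towards the negative; at 1.0 kcal/mol or less apart, two reaction energies are too close to call; the four reaction energies are electronic energies, computed at B3LYP-D3(BJ)/def2-SVP; the same structures, those optimised in the gas phase, are used in both media.

The methoxymethyl member's reaction energy in the gas phase amounts to 0.5 kcal/mol, the cyanomethyl member's to 2.2 kcal/mol: the methoxymethyl member is lower in reaction energy by 1.7 kcal/mol.

The reaction energies in a conductor-like polarizable continuum model of acetonitrile are 3.6 kcal/mol (the methoxymethyl member) and 5.2 kcal/mol (the cyanomethyl member); the two differ by 1.6 kcal/mol, with the methoxymethyl member the lower.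

On paper, the cyanomethyl member's reaction forwards and the methoxymethyl member's backwards add up to an exchange, whose energy is the cyanomethyl member's reaction energy less the methoxymethyl member's.

From the gas phase to the conductor-like model of acetonitrile, +3.1 kcal/mol is the shift of the methoxymethyl member's reaction energy and +3.0 kcal/mol that of the cyanomethyl member's; the difference reads +1.7 kcal/mol in the gas phase and +1.6 kcal/mol in the conductor-like model of acetonitrile and so changes by 0.1 kcal/mol.

In this class, where 275 pairs of 256 reactions are counted, the median sizes are 1.8 kcal/mol for the shift of a reaction energy and 0.5 kcal/mol for the change of a difference; in eight pairs out of ten the change stays at 1.0 kcal/mol or less; of 198 pairs with a lower member in the gas phase, that member is still the lower in the conductor-like model of acetonitrile in 184, the other one in none, and the call is too close in 14; this pair was itself counted.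

If the pair is a new one of this class, the difference in the gas phase serves as the estimate in the conductor-like model of acetonitrile, to within 1.0 kcal/mol eight times out of ten; of the 198 ranked pairs the ranking survives in 184; single reaction energies are shifted at least twice as much, 1.8 kcal/mol against 0.5 kcal/mol in the median; the counts compare one setting with the other and give no verdict on the continuum model.

Held against that rule, this pair's difference changes by 0.1 kcal/mol, within the rule's 1.0 kcal/mol; the ranking is the same both times: the methoxymethyl member lies lower in the gas phase and in the conductor-like model of acetonitrile.

How often such an estimate holds was counted on some computed cases of the class; for further cases it may hold less often.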